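`CC[C@H]1[C@H]([N+](=O)[O-])[C@@:5]2(C)[N:1]=[CH:4][C@@H:8]1[N:3]=[N:7]2`

C5 carries a methyl group and C8 a hydrogen atom. The ring carbon beside C5 bears the nitro group, and the ring carbon beside C8 bears the ethyl group. C4, bonded to C8, carries a hydrogen atom of its own. The step as drawn is `CC[C@H]1[C@H]([N+](=O)[O-])[C@@:5]2(C)[N:1]=[CH:4][C@@H:8]1[N:3]=[N:7]2>>CC[C@H]1[C@H]([N+](=O)[O-])[C:5](C)=[N:1][CH:4]=[CH:8]1.[N:3]#[N:7]`. As drawn, from left to right, this step is a retro-Diels-Alder loss of dinitrogen from the bicyclic adduct of an azine and an alkene.

What is the reactant? It is a bicycle with C5 and C8 as its bridgeheads, joined by three bridges of two atoms each. N1 and C4, double-bonded to each other, form one bridge; N7 and N3, also double-bonded to each other, form the second; the two carbons with the nitro and ethyl groups form the third.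

What stands on the other side? There are two molecules. One is a six-membered ring with one nitrogen atom and two ring double bonds. The other is dinitrogen, made up of N3 and N7.

Which bonds are gone? C5-N7 breaks, and N3-C8 breaks. No two atoms that lie apart in the reactant become bonded.

And the bonds that remain? C5-N1 rises to a double bond, and so does C8-C4, while C4-N1 drops to a single bond. N7-N3 becomes a triple bond.

One set of geometries, optimised at B3LYP-D3(BJ)/def2-SVP, serves both levels; all energies are electronic energies in the gas phase; by reaction energy is meant the difference between the separate, relaxed molecules of the two sides.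

This step's reaction energy reads -32.4 kcal/mol at B3LYP-D3(BJ)/def2-SVP and -34.6 kcal/mol at ωB97M-V/def2-TZVP; that is a shift of -2.2 kcal/mol.

For this class (538 counted steps), the median shift is -3.1 kcal/mol, with eight of ten between -3.6 kcal/mol and -2.4 kcal/mol; this step, one of those counted, lies over that span.

On a further step of the class, take 3.1 kcal/mol off the value at B3LYP-D3(BJ)/def2-SVP, and the result estimates its reaction energy at ωB97M-V/def2-TZVP, give or take 0.7 kcal/mol, as far as that span reaches from the median; the margin tells how well the one level can stand in for the other in this class, not how accurate either is.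

This step by the rule: -32.4 kcal/mol less 3.1 kcal/mol comes to -35.5 kcal/mol; at ωB97M-V/def2-TZVP the calculation gives -34.6 kcal/mol, 0.9 kcal/mol away, outside the margin.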